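`[CH2:7]=[O+:9][O-:3].CO/[CH:2]=[CH:6]\C`

The alkene carbon C2 carries a methoxy group and one hydrogen, and its neighbour C6 carries a methyl group and one hydrogen; C2 and C6 are joined by the double bond. In the partner, C7 is a methylene end, doubly bonded to O9. O9 carries the formal positive charge and is singly bonded to the terminal O3, which carries the formal negative charge. The reaction as drawn is `[CH2:7]=[O+:9][O-:3].CO/[CH:2]=[CH:6]\C>>CO[C@H:2]1[CH2:7][O:9][O:3][C@H:6]1C`. As drawn, from left to right, this step is a 1,3-dipolar cycloaddition of a carbonyl oxide to an alkene.

Two bonds form, C7-C2 and O3-C6. The carbon that bears the methoxy group is thus joined to the methylene end, and the carbon that bears the methyl group is joined to the terminal oxygen. C7-O9 drops to a single bond, and C2-C6 drops to a single bond. The drawn product is a ring of five atoms with two neighbouring oxygen atoms in it. The ring runs from C2 to C7, on to O9 and O3, then to C6 and back to C2. The methoxy group stays on C2 and the methyl group stays on C6, and both carbons appear as stereocentres in the drawn product. The formal charges of the partner are absent from the drawn product. The transition state treated here has the exo shape, with the methyl group as the reference group.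

For the path, the level is B3LYP-D3(BJ)/def2-SVP in the gas phase and the energies are given in electronic energy, unless something else is named; a barrier is counted from the complex of the two partners. Bond orders are Wiberg bond orders in the IAO basis and charges are IAO charges. Where do C7, C2, O3 and C6 stand near the start of the stretch in which the bonds change? At 1% of the stretch of the path in which the bonds change the electronic energy at B3LYP-D3(BJ)/def2-SVP in the gas phase is 1.2 kcal/mol above the complex of the two partners, with C7-C2 at 2.71 Å (bond order 0.09), O3-C6 at 2.65 Å (0.08).

Where does the transition state lie? The transition state lies at 29% of the stretch of the path in which the bonds change. How high does it stand? The calculation gives a 2.2 kcal/mol barrier in electronic energy above the complex of the two partners at B3LYP-D3(BJ)/def2-SVP in the gas phase, with a 4.4 kcal/mol barrier in electronic energy above the complex of the two partners at ωB97M-V/def2-TZVP//B3LYP-D3(BJ)/def2-SVP in the gas phase beside it. How far have the two forming bonds come at that point? The two forming bonds have made 19% of their change in bond order at the transition state, on average: by that measure (under 40% early, over 60% late) it is early; where it lies on the way, in per cent of the stretch, is another measure. The path has a single stage.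

What lengths and bond orders do C7-C2 and O3-C6 reach further along the path? At 48% of the stretch of the path in which the bonds change the electronic energy at B3LYP-D3(BJ)/def2-SVP in the gas phase is 0.9 kcal/mol below the complex of the two partners, with C7-C2 at 2.15 Å (bond order 0.46), O3-C6 at 2.18 Å (0.39). At 48% of that stretch the path is not yet at its end: the energy there lies 57.2 kcal/mol above the minimum at the product end of the path. The step has a reaction energy in electronic energy between the minima at the two ends of the path at B3LYP-D3(BJ)/def2-SVP in the gas phase that comes to -58.1 kcal/mol.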